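Begin at the reactant end of the path, before any bond has started to change. You have two molecules in front of you, and the reaction as drawn, with its reacting atoms labelled, is `C1CC[S:9]C1.C1CC1[C:8](=[O:5])[O:4][OH:6]>>C1CC[S:9](=[O:6])C1.C1CC1[C:8]([OH:5])=[O:4]`. The step drawn here, read from left to right, is an oxidation of a sulfide or thiophene at sulfur by a peracid.

What is the sulfide? `C1CC[S:9]C1` is a saturated ring of five atoms: four carbons and one sulfur. That sulfur is S9. What does it carry? Two methylene groups of the ring, one on each side, and nothing else; as drawn it has two bonds, both to carbon.

And the peracid? In `[O:5]=[C:8]([O:4][OH:6])C1CC1` a three-membered ring of carbons carries the carbonyl carbon C8. C8 has a double bond to O5 and a single bond to O4. O4 is bonded to O6, and O6 carries the hydrogen H6. You can trace a chain from the ring carbon through C8, O4 and O6 to H6, with O5 on C8 as a branch. The cyclopropane ring stands next to C8, and O6 bears nothing beyond O4 and H6.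

Now compare the two sides of the arrow. Which bonds must change to get from these structures to the products? Look at O6. It starts between O4 and H6 and ends on S9 as the oxygen of `[O:6]=[S:9]1CCCC1`. The S9-O6 bond forms, and the O6-O4 bond breaks. The hydrogen moves too: the O6-H6 bond breaks and the H6-O5 bond forms, which makes O5 the hydroxyl oxygen of `[O:4]=[C:8]([OH:5])C1CC1`. That leaves C8. Which of its two oxygens carries the double bond at the product end? The drawn product answers: the O4-C8 bond rises to a double bond, and the C8-O5 bond drops to a single bond. Two bonds form, two break, and two change their order. The carbons of both rings keep their bonds as drawn.

Energies are electronic, at B3LYP-D3(BJ)/def2-SVP in the gas phase, counted from the complex of the two partners; how far a bond has come means the share made of its change in Wiberg bond order between the path's two ends. 13.5 kcal/mol up to the saddle point, -40.1 kcal/mol from end to end of the path. The saddle point in numbers: S9-O6 2.17 Å (bond order 0.44), H6-O5 1.68 Å (bond order 0.13), O6-H6 1.00 Å (bond order 0.73) and O6-O4 1.83 Å (bond order 0.51). On the mean the four forming and breaking bonds have come 27% of their way at the saddle point; the 74 steps of its class computed alike show a median of 26%, eight of ten between 22% and 32%: this step lies inside that span. Of these steps the half with a reaction energy of -41.7 kcal/mol or under has its saddle points at a median of 24%, the other half at 28%: in this class the bonds have come less far at the saddle points of the more downhill steps; this step is of the less downhill half. Over 116 classes computed alike the classes' saddle points lie at a median of 27% in the most downhill third of the classes, by their median reaction energies (-107.7 kcal/mol to -31.9 kcal/mol), of 40% in the middle third and of 51% in the third at the uphill end (-6.0 kcal/mol to +37.8 kcal/mol); this step's class, at -41.7 kcal/mol, stands in the first third; for related steps textbooks know this direction, the more downhill the earlier the saddle point, as the Hammond postulate. In this step's class the bonds have come within 6 points of the class's median in eight of ten or more of the steps: so much to allow for on a next step of the class; less far the more downhill that next step is. The def2-SVP basis is too small for the bonds of oxidised sulfur. B3LYP-D3(BJ)/def2-SVP puts this step's reaction energy too high: on the same geometries ωB97M-V/def2-TZVP gives -51.0 kcal/mol. At ωB97M-V/def2-TZVP the median reaction energy for this step's class would be about -52 kcal/mol in place of -41.7 kcal/mol.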